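`C[C:6](=[CH2:1])[C:2](F)=[CH2:3].Clc1ccccc1[CH:4]=[O:8]`

Look first at what sits on the reacting atoms. The diene carries a methyl group on C6 and a fluorine on C2, and its two ends, C1 and C3, are plain methylene carbons. C1 is bonded to C6, and C3 is bonded to C2. The other partner is an aldehyde: C4 holds one hydrogen and a benzene ring with a chlorine on the ring position next to the point of attachment, and O8 is the carbonyl oxygen. The step as drawn is `C[C:6](=[CH2:1])[C:2](F)=[CH2:3].Clc1ccccc1[CH:4]=[O:8]>>C[C:6]1=[C:2](F)[CH2:3][O:8][C@H:4](c2ccccc2Cl)[CH2:1]1`.

The step drawn here, read from left to right, is a hetero-Diels-Alder reaction of a diene with a heterodienophile.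

Two new bonds appear, C1-C4 and C3-O8, and the product holds a six-membered ring with one oxygen in it. In that product C6-C2 rises to a double bond, while C1-C6, C2-C3 and C4-O8 each drop to a single bond.

The forecaster reasoned that a carbonyl group would be a poor partner for this diene with no Lewis acid present. The forecaster argued that the strong carbon-oxygen double bond and weaker overlap with the diene ends should put the barrier above that of an all-carbon case. It expected the chlorinated ring to help the aldehyde carbon somewhat. The forecaster reasoned that swapping a carbon-oxygen double bond for a carbon-oxygen single bond plus a carbon-carbon single bond would be a poorer exchange than the all-carbon one. It expected the product to lie below the reactants by less than in that all-carbon case.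

Now to the calculation: unless the sentence names something else, read every energy as electronic energy at ωB97M-V/def2-TZVP on geometries from B3LYP-D3(BJ)/def2-SVP in the gas phase and every barrier as measured from the separated molecules. The exo transition state, with its reacting atoms in a ring of six atoms, carries a barrier that comes to 27.1 kcal/mol in electronic energy above the separated molecules at ωB97M-V/def2-TZVP//B3LYP-D3(BJ)/def2-SVP in the gas phase. The blind forecast of 28.0 kcal/mol for the barrier in electronic energy above the separated molecules at ωB97M-V/def2-TZVP//B3LYP-D3(BJ)/def2-SVP in the gas phase proved 0.9 kcal/mol too high, which counts as a hit.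

A chemist planning a reaction next asks what becomes of that figure as other kinds of energy come in. With zero-point energy the same saddle point shows a barrier that comes to 28.3 kcal/mol in electronic energy with zero-point energy above the separated molecules at ωB97M-V/def2-TZVP//B3LYP-D3(BJ)/def2-SVP in the gas phase. Enthalpy brings a barrier that comes to 27.8 kcal/mol in enthalpy above the separated molecules at ωB97M-V/def2-TZVP//B3LYP-D3(BJ)/def2-SVP in the gas phase. The free energy in its harmonic form comes next, with a barrier that comes to 41.3 kcal/mol in free energy (harmonic, 1 atm) above the separated molecules at ωB97M-V/def2-TZVP//B3LYP-D3(BJ)/def2-SVP in the gas phase. Treating the low modes after Grimme leaves a barrier that comes to 42.4 kcal/mol in free energy (low modes after Grimme, 1 atm) above the separated molecules at ωB97M-V/def2-TZVP//B3LYP-D3(BJ)/def2-SVP in the gas phase.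

For dissolved molecules, the standard state of a free energy is the reference concentration at which every species is taken to stand. On the molar standard state the harmonic free energy shows a barrier that comes to 39.4 kcal/mol in free energy (harmonic, 1 M) above the separated molecules at ωB97M-V/def2-TZVP//B3LYP-D3(BJ)/def2-SVP in the gas phase. The low-mode treatment on that same standard state shows a barrier that comes to 40.5 kcal/mol in free energy (low modes after Grimme, 1 M) above the separated molecules at ωB97M-V/def2-TZVP//B3LYP-D3(BJ)/def2-SVP in the gas phase.

Where does the count start? The same saddle point also carries a barrier that comes to 30.6 kcal/mol in electronic energy above the complex of the two partners at ωB97M-V/def2-TZVP//B3LYP-D3(BJ)/def2-SVP in the gas phase. On the free-energy side the same complex gives a barrier that comes to 32.9 kcal/mol in free energy (low modes after Grimme, 1 M) above the complex of the two partners at ωB97M-V/def2-TZVP//B3LYP-D3(BJ)/def2-SVP in the gas phase.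

What remains is where the step leads. The first reading is a -19.2 kcal/mol reaction energy in electronic energy between the minima at the two ends of the path at B3LYP-D3(BJ)/def2-SVP in the gas phase. The main reading is a -22.3 kcal/mol reaction energy in electronic energy between the minima at the two ends of the path at ωB97M-V/def2-TZVP//B3LYP-D3(BJ)/def2-SVP in the gas phase. The step delivers a -25.9 kcal/mol reaction energy in electronic energy between the separate, relaxed molecules of the two sides at ωB97M-V/def2-TZVP//B3LYP-D3(BJ)/def2-SVP in the gas phase. The blind forecast of -15.0 kcal/mol for the reaction energy in electronic energy between the separate, relaxed molecules of the two sides at ωB97M-V/def2-TZVP//B3LYP-D3(BJ)/def2-SVP in the gas phase proved 10.9 kcal/mol too high.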